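`N#Cc1ccc([N:2]=[N+:6]=[N-:9])cc1.CO/[CH:1]=[CH:4]/C`

We begin with the ring of five reacting atoms at the saddle point, N2, N6, N9, C4 and C1, and we put the whole reaction on the board: `N#Cc1ccc([N:2]=[N+:6]=[N-:9])cc1.CO/[CH:1]=[CH:4]/C>>CO[C@H:1]1[N:2](c2ccc(C#N)cc2)[N:6]=[N:9][C@@H:4]1C`. As drawn, from left to right, this step is a 1,3-dipolar cycloaddition of an azide to an alkene. Let us read the structures slowly. N2 is the azide nitrogen that carries the benzene ring with the cyano group, N6 is the central nitrogen, and N9 is the terminal one. On the other partner, C1 carries the methoxy group and C4 carries the methyl group. Two bonds form, N2-C1 and N9-C4. In the drawing, N2-N6 drops to a single bond, and C1-C4 drops to a single bond. In the product, C1 and C4 are joined to each other, and each carries one of the new bonds to nitrogen.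

The saddle point and the minima on both sides are optimised at B3LYP-D3(BJ)/def2-SVP, and each other level we write up is a single point on those geometries. What is open? How high is the barrier? How much energy lies between the two sides of the step? And what do these two numbers come to when we change the level?

Energies are given in electronic energy at B3LYP-D3(BJ)/def2-SVP in the gas phase and a barrier is counted from the separated molecules, unless something else is named. For the geometry's own level, the calculation finds a barrier that comes to 10.8 kcal/mol above the separated molecules, in electronic energy at B3LYP-D3(BJ)/def2-SVP in the gas phase. The step as a whole comes out with a reaction energy of -31.0 kcal/mol between the separate, relaxed molecules of the two sides, in electronic energy at B3LYP-D3(BJ)/def2-SVP in the gas phase.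

Now we go on across the board, one column at a time, with the geometries left as they are. What happens to the barrier if we keep the functional of the geometry and change only the basis set? The saddle point now comes out with a barrier that comes to 14.4 kcal/mol above the separated molecules, in electronic energy at B3LYP-D3(BJ)/def2-TZVP//B3LYP-D3(BJ)/def2-SVP in the gas phase. For the whole step we write down a reaction energy of -24.7 kcal/mol between the separate, relaxed molecules of the two sides, in electronic energy at B3LYP-D3(BJ)/def2-TZVP//B3LYP-D3(BJ)/def2-SVP in the gas phase. Set against B3LYP-D3(BJ)/def2-SVP, B3LYP-D3(BJ)/def2-TZVP//B3LYP-D3(BJ)/def2-SVP raises the barrier, counted from the separated molecules, by 3.6 kcal/mol; both barriers are in electronic energy in the gas phase.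

The next column on the board has for the saddle point a barrier that comes to 16.2 kcal/mol above the separated molecules, in electronic energy at B3LYP/6-31G(d)//B3LYP-D3(BJ)/def2-SVP in the gas phase. Beneath that stands a reaction energy of -24.8 kcal/mol between the separate, relaxed molecules of the two sides, in electronic energy at B3LYP/6-31G(d)//B3LYP-D3(BJ)/def2-SVP in the gas phase. Set against B3LYP-D3(BJ)/def2-SVP, B3LYP/6-31G(d)//B3LYP-D3(BJ)/def2-SVP raises the barrier, counted from the separated molecules, by 5.4 kcal/mol; both barriers are in electronic energy in the gas phase.

Two columns remain. How far from our starting barrier does each of them stand? In the opening column of this pair we write a barrier that comes to 15.3 kcal/mol above the separated molecules, in electronic energy at M06-2X/6-31G(d)//B3LYP-D3(BJ)/def2-SVP in the gas phase. The whole step there has a reaction energy of -39.0 kcal/mol between the separate, relaxed molecules of the two sides, in electronic energy at M06-2X/6-31G(d)//B3LYP-D3(BJ)/def2-SVP in the gas phase. Set against B3LYP-D3(BJ)/def2-SVP, M06-2X/6-31G(d)//B3LYP-D3(BJ)/def2-SVP raises the barrier, counted from the separated molecules, by 4.5 kcal/mol; both barriers are in electronic energy in the gas phase. The closing column holds a barrier that comes to 16.9 kcal/mol above the separated molecules, in electronic energy at M06-2X/6-311+G(d,p)//B3LYP-D3(BJ)/def2-SVP in the gas phase. Under it we note a reaction energy of -35.7 kcal/mol between the separate, relaxed molecules of the two sides, in electronic energy at M06-2X/6-311+G(d,p)//B3LYP-D3(BJ)/def2-SVP in the gas phase. Set against B3LYP-D3(BJ)/def2-SVP, M06-2X/6-311+G(d,p)//B3LYP-D3(BJ)/def2-SVP raises the barrier, counted from the separated molecules, by 6.1 kcal/mol; both barriers are in electronic energy in the gas phase.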